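Two bonds have to form when `C/[N+:1]([O-:6])=[CH:3]/c1ccccc1F` meets `CS[C:8]#[C:9]C`: one from C3 and one from O6, each to a carbon of the triple bond C8-C9. In the drawing N1 carries a formal positive charge and O6 a formal negative charge, and C3, bonded to N1 by a double bond, holds the fluorophenyl ring. Alongside the two new bonds, C3-N1 drops to a single bond and C8-C9 becomes a double bond. The atoms C3, N1, O6, C8 and C9 then make up a ring of five atoms. C8 bears the methylthio group and C9 the methyl group, so the two ends of the triple bond are distinct and the pairing can go two ways.

On the methylthio-bearing carbon at oxygen path, C3-C9 and O6-C8 form, and `CS[C:8]1=[C:9](C)[C@H:3](c2ccccc2F)[N:1](C)[O:6]1` results: C8, with its methylthio group, is bonded to O6, and C9, with its methyl group, to C3. On the methylthio-bearing carbon at carbon path, C3-C8 and O6-C9 form, and `CS[C:8]1=[C:9](C)[O:6][N:1](C)[C@@H:3]1c1ccccc1F` results: the two substituted carbons have traded places in the ring, with C8 now on C3 and C9 on O6. In both products the fluorophenyl ring stays on C3 and the methyl group on N1.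

What barrier does each path show? Which of the two, if either, has the smaller one? How is charge spread over C8 and C9 at each saddle point? How evenly do the two new bonds form on each path, and how do the two products compare in energy?

Each transition state holds the reacting atoms in a ring of five atoms. By bond order is meant the Wiberg bond order in the IAO basis, by charge the IAO charge, at B3LYP-D3(BJ)/def2-SVP. The two carbons of the triple bond carry -0.18 e on C8 at the transition state of the methylthio-bearing carbon at oxygen path and -0.10 e on C9. In the other orientation, the same two carbons carry -0.29 e on C8 at the transition state of the methylthio-bearing carbon at carbon path and 0.00 e on C9.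

Now the barriers. The setting, unless another is named: electronic energy, ωB97M-V/def2-TZVP//B3LYP-D3(BJ)/def2-SVP, the gas phase, with a barrier measured from the separated molecules. The calculation finds that going from the methylthio-bearing carbon at oxygen path to the methylthio-bearing carbon at carbon path lowers the barrier in electronic energy above the separated molecules at ωB97M-V/def2-TZVP//B3LYP-D3(BJ)/def2-SVP in the gas phase by 3.3 kcal/mol, from 16.3 kcal/mol to 13.0 kcal/mol. With these two barriers in hand, the methylthio-bearing carbon at carbon path is favoured over the methylthio-bearing carbon at oxygen path, of the paths computed.

How do the two saddle points compare? As for their position along the reaction coordinate, the transition state is early in both paths. On progress, the two paths are about the same in the mean share of their change in bond order that the two forming bonds have made, the charge on C3 and the charge on O6, all at the transition state. Turning to how evenly the two new bonds form, the synchronicity at the transition state of the methylthio-bearing carbon at oxygen path, 0.88, is smaller than that at the transition state of the methylthio-bearing carbon at carbon path, 0.99.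

The two products are isomers, with the same atoms in a different order around the ring. For the step as a whole, the reaction energy in electronic energy between the separate, relaxed molecules of the two sides at ωB97M-V/def2-TZVP//B3LYP-D3(BJ)/def2-SVP in the gas phase on the methylthio-bearing carbon at carbon path, -49.4 kcal/mol, is lower than that on the methylthio-bearing carbon at oxygen path, -46.9 kcal/mol. Finally, the barrier in electronic energy above the separated molecules at B3LYP-D3(BJ)/def2-SVP in the gas phase on the methylthio-bearing carbon at oxygen path, 11.1 kcal/mol, is higher than that on the methylthio-bearing carbon at carbon path, 8.8 kcal/mol.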